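On seeing the structures, the forecaster reasoned that an alkene with only alkyl groups on its double bond would be unactivated. Drawn out, the step is `[CH2:1]=[N+:4]=[N-:2].CC(C)C[C:3]1=[CH:9]CCC1>>CC(C)C[C@:3]12CCC[C@H:9]1[CH2:1][N:4]=[N:2]2`. The step drawn here, read from left to right, is a 1,3-dipolar cycloaddition of a diazo compound to an alkene. Partner A is `[CH2:1]=[N+:4]=[N-:2]`, which bears C1, N2 and N4, and partner B is `CC(C)C[C:3]1=[CH:9]CCC1`, which bears C3 and C9.

What can be read off the drawing before anything is computed? C3 bears the isobutyl group, and C9 carries one hydrogen. Two bonds form, C1-C9 and N2-C3, and a new ring of five atoms closes onto the carbon ring at C3 and C9. C9-C3 drops to a single bond, and C1-N4 drops to a single bond. Nothing in the drawing says how long the new contacts are at the saddle point, how far along the path that point lies, or how high it stands.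

The forecaster reasoned that the carbon-carbon contact would be the stronger of the two. It expected C1-C9 to be the shorter contact at the transition state and N2-C3 the longer, since N2 would have to close onto the carbon with the isobutyl group. The forecaster judged that both bonds would still be far from their final lengths. The forecaster pictured the alkene as already partly pyramidalised, and it concluded that the transition state would be central. On the height, the forecaster reasoned that alkyl groups would lift the empty orbital of the alkene. The forecaster argued that two molecules merging into one would lose freedom of motion, and it expected the free energy barrier to stand above the electronic one for that reason.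

Each of these claims needs its number. Is there a genuine saddle point between the two sides at all? The optimised structure has a single imaginary frequency of 467i cm-1, and along the path the bonds change in one stage.

How long are the two contacts there? The calculation finds C1-C9 measuring 2.25 Å at the transition state; the forecast of 2.18 Å for C1-C9 was 0.07 Å too short, which counts as a hit. For the other contact, the optimised structure has N2-C3 measuring 2.32 Å. The forecast of 2.42 Å for N2-C3 was 0.10 Å too long, which counts as a hit. What are these bonds heading for? The product end of the path has C1-C9 measuring 1.54 Å at the product end of the path and N2-C3 measuring 1.51 Å.

A length needs a second measure beside it. The bond orders are of Wiberg's kind, in the IAO basis and the charges are IAO charges, at B3LYP-D3(BJ)/def2-SVP. At the saddle point the new bonds show C1-C9 with a bond order of 0.34 at the transition state and N2-C3 with a bond order of 0.26. Beside them stand C1-N4 with a bond order of 1.30, C9-C3 with a bond order of 1.53 and N4-N2 with a bond order of 2.27. How far have the new bonds come? C1-C9 stands at 35% of its change in bond order, and N2-C3 stands at 28% of its change in bond order. The two forming bonds have made 31% of their change in bond order on average. As to where the saddle point lies on the path, the blind forecast that the transition state would be central does not hold: the transition state is early.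

Does charge move between the partners on the way there? Partner A has given up 0.04 e of charge at the transition state, and partner B has taken up 0.04 e of charge at the transition state. Take the diazo carbon: the path runs from -0.42 e on C1 at the reactant end of the path to -0.29 e on C1 at the transition state.

Now the cost has to be asked about. Unless something else is named, barriers are counted from the separated molecules and given in free energy (low modes after Grimme, 1 M), in the gas phase, at ωB97M-V/def2-TZVP//B3LYP-D3(BJ)/def2-SVP. Which filled and empty orbitals stand closer across the two partners? The gap from the HOMO of partner B to the LUMO of partner A at B3LYP-D3(BJ)/def2-SVP, 4.9 eV, is smaller than the gap from the HOMO of partner A to the LUMO of partner B at B3LYP-D3(BJ)/def2-SVP, 6.8 eV. What does it take to bend each partner into its saddle-point shape? The electronic distortion energy of partner A at B3LYP-D3(BJ)/def2-SVP in the gas phase, 19.3 kcal/mol, is larger than that of partner B, 7.3 kcal/mol. Against that stands an electronic interaction energy of -13.1 kcal/mol between the two distorted partners at the transition state at B3LYP-D3(BJ)/def2-SVP in the gas phase. The 19.3 kcal/mol of electronic energy to distort partner A, the 7.3 kcal/mol of electronic energy to distort partner B and the electronic interaction energy of -13.1 kcal/mol between them add up to the barrier of 13.5 kcal/mol in electronic energy above the separated molecules at B3LYP-D3(BJ)/def2-SVP in the gas phase.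

For the step as a whole there is a reaction energy that comes to -22.8 kcal/mol between the separate, relaxed molecules of the two sides, in free energy (low modes after Grimme, 1 M) at ωB97M-V/def2-TZVP//B3LYP-D3(BJ)/def2-SVP in the gas phase. There remains the height of the climb, where the computed path has a 29.6 kcal/mol barrier above the separated molecules, in free energy (low modes after Grimme, 1 M) at ωB97M-V/def2-TZVP//B3LYP-D3(BJ)/def2-SVP in the gas phase. The blind forecast of 31.0 kcal/mol for the barrier in free energy (low modes after Grimme, 1 M) above the separated molecules at ωB97M-V/def2-TZVP//B3LYP-D3(BJ)/def2-SVP in the gas phase was 1.4 kcal/mol too high, which counts as a hit.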